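Let us begin with what the forecaster had on its side of the board: the structures, the bonds that change, the level, the medium and the question asked. On the other side it had nothing, not one number of the calculation. We stand where it stood and write the step on the board: `N#C[C:2]1=[C:8](C#N)[C@H:7]2[CH:10]=[CH:11][C@@H:6]1[CH2:3][CH2:1]2>>N#C[c:2]1[c:8](C#N)[cH:7][cH:10][cH:11][cH:6]1.[CH2:3]=[CH2:1]`

The step drawn here, read from left to right, is a retro-Diels-Alder loss of an alkene from a bicyclooctadiene to an arene.

We read the drawing atom by atom. C2 and C8 share a double bond, and each of them carries a cyano group. C7 and C6 are the bridgeheads: C7 is joined to C8, C10 and C1, and C6 is joined to C2, C11 and C3. C10 and C11 share the second double bond of the left side. C3 and C1 are the two methylene carbons of the saturated bridge. Two bonds break, C7-C1 and C6-C3. On the right side C3-C1 rises to a double bond and leaves as a small alkene, and C2, C8, C7, C10, C11 and C6 remain as the ring of the arene, with its two cyano groups on neighbouring carbons.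

The forecaster reasoned that the two bridgeheads were equivalent by symmetry, so both bridge bonds should stretch equally. The forecaster argued that forming the arene and releasing a small alkene would supply a large driving force. The forecaster concluded that such a push should give an early transition state that looks like the reactant. The bridge bonds would then need stretching only part of the way to rupture. The forecaster judged that the bicyclic frame and the arene taking shape should ease the climb, but that two sigma bonds would still have to break. The forecaster concluded with one barrier, one length for each breaking bond, and an early position.

Now we turn to the calculation and take the geometry bond by bond. On the left of the board we write a C7-C1 distance of 1.57 Å at the reactant end of the path and a C6-C3 distance of 1.57 Å. The climb ends at a saddle point with a single imaginary frequency of 531i cm-1. C7-C1 makes up 50% of the stretching of the two breaking bonds in the imaginary mode, and C6-C3 makes up 50% of the stretching of the two breaking bonds in the imaginary mode. We stop there and mark a C7-C1 distance of 2.12 Å at the transition state. The forecast of 2.20 Å for C7-C1 is 0.08 Å longer than the calculated value and counts as a hit. Across the molecule we mark a C6-C3 distance of 2.12 Å. The forecast of 2.20 Å for C6-C3 is 0.08 Å longer than the calculated value and counts as a hit.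

Next come the bond orders. Charges are IAO charges and bond orders are Wiberg bond orders in the IAO basis, at B3LYP-D3(BJ)/def2-SVP. The two bonds that are going carry a bond order of 0.46 for C7-C1 at the transition state and a bond order of 0.46 for C6-C3. Then we walk round the ring. On the side with the cyano groups we note a bond order of 1.18 for C7-C8, a bond order of 1.18 for C2-C6 and a bond order of 1.47 for C8-C2. On the opposite side we note a bond order of 1.21 for C7-C10, a bond order of 1.21 for C6-C11 and a bond order of 1.66 for C11-C10. The bridge that is about to leave carries a bond order of 1.44 for C3-C1. On average the two breaking bonds stand at 52% of their change in bond order.

Now the position of the saddle point along the path. The blind forecast that the transition state would be early does not hold: the saddle point is central. The path runs in one stage, and along the path C6-C3 and C7-C1 change together.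

We take the charges in pairs, one atom at a time. For the bridgehead we pair C7 with a charge of -0.11 e at the reactant end of the path with C7 with a charge of -0.10 e at the transition state. Its partner in the breaking bond gives C1 with a charge of -0.23 e at the reactant end of the path and C1 with a charge of -0.27 e at the transition state.

That leaves the energies. The level is B3LYP-D3(BJ)/def2-TZVP//B3LYP-D3(BJ)/def2-SVP in the gas phase and the energies are given in electronic energy, unless something else is named; a barrier is counted from the reactant at its lowest located minimum. For the two sides of the arrow the calculation has a reaction energy in electronic energy between the separate, relaxed molecules of the two sides at B3LYP-D3(BJ)/def2-TZVP//B3LYP-D3(BJ)/def2-SVP in the gas phase that comes to -3.5 kcal/mol. Last on the board comes a barrier in electronic energy above the reactant at its lowest located minimum at B3LYP-D3(BJ)/def2-TZVP//B3LYP-D3(BJ)/def2-SVP in the gas phase that comes to 27.6 kcal/mol. The blind forecast of 30.0 kcal/mol for the barrier in electronic energy above the reactant at its lowest located minimum at B3LYP-D3(BJ)/def2-TZVP//B3LYP-D3(BJ)/def2-SVP in the gas phase lies 2.4 kcal/mol over the calculated value. On the same geometries the more reliable ωB97M-V/def2-TZVP gives this step a barrier of 36.2 kcal/mol and a reaction energy of +5.2 kcal/mol. In electronic energy the step is therefore uphill, not downhill.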